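What sits on or next to the reacting atoms? You can read it from the step as drawn: `[cH:8]1[cH:2][cH:10][n:5][n:7][cH:4]1.C/[CH:6]=[CH:11]/C>>C[C@H:6]1[C@@H:10]2[CH:2]=[CH:8][C@@H:4]([N:7]=[N:5]2)[C@@H:11]1C`. As drawn, from left to right, this step is a Diels-Alder reaction of an azine with an alkene. The azine is a six-membered ring of four carbons and two adjacent nitrogens, N5 and N7. Its reacting carbons are C10 and C4: each carries one hydrogen and stands next to a ring nitrogen, C10 beside N5 and C4 beside N7. The alkene has four carbons in all. C6 and C11 make up its double bond, each of them carries one hydrogen and one methyl group, and the two methyl groups are drawn trans across that bond. What do you find on the product side? You find one bicyclic molecule, in which C10 and C4 are linked by three bridges of two atoms each: C2-C8, N5-N7 and C6-C11. Which bonds are new? C10-C6 and C4-C11, two carbon-carbon bonds. Which bonds are gone? None outright; every other change you can see is a change of bond order. C6-C11 drops to a single bond. N5-N7 rises to a double bond, and C8-C2 rises to a double bond as well. C10-N5, N7-C4, C2-C10 and C8-C4 each drop to a single bond. A reaction energy is the difference between the separate, relaxed molecules of the two sides; the geometries come from B3LYP-D3(BJ)/def2-SVP and stay the same at both levels; electronic energies in the gas phase are used throughout. From M06-2X/def2-TZVP to ωB97M-V/def2-TZVP this step's reaction energy goes from -9.2 kcal/mol to -12.1 kcal/mol; that is a shift of -2.9 kcal/mol. For this class (586 counted steps), shifts run from -3.7 kcal/mol to -2.6 kcal/mol in eight cases of ten, with a median of -3.1 kcal/mol; among those counted, this step lies inside that span. As to a further step of the class, take 3.1 kcal/mol off the value at M06-2X/def2-TZVP, and the result estimates that step's reaction energy at ωB97M-V/def2-TZVP, usually to within 0.6 kcal/mol, as far as that span reaches from the median; what the margin covers is the shift's spread among the counted steps, not the error of either level. Worked on this step, -9.2 kcal/mol less 3.1 kcal/mol makes -12.3 kcal/mol, against -12.1 kcal/mol at ωB97M-V/def2-TZVP; the two values lie 0.2 kcal/mol apart, inside the margin.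

How often such an estimate holds was counted on some computed cases of the class; for further cases it may hold less often.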